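What could the forecaster see? It saw the structures, the bonds that change, the level and the medium. It saw no number of the calculation. I begin with the same view. Here is the reaction as drawn: `C/C(CC[C@@H]1[C@]2(C)[C@H](C(C)(CCC2)C)C(C=C1C)=O)=C\[C@@:1](OCC(F)(F)F)([O-:9])[NH2+:5]CCC.c1[nH:2][c:11](ccc1)=[O:10]>>C1(=CC([C@@H]2[C@](CCCC2(C)C)([C@H]1CC/C(=C/[C@@:1]([OH:9])([NH:5]CCC)OCC(F)(F)F)C)C)=O)C.c1ccc[n:2][c:11]1[OH:10]`.

As drawn, the step is a proton relay through 2-pyridone which converts a zwitterionic tetrahedral adduct into the neutral form.

I read the drawing. In the substrate, C1 carries O9 and N5. O9 bears the negative charge, and N5 bears the positive charge and H5. In the pyridone, N2 carries H2 and C11 carries O10. Two bonds to hydrogen break, N5-H5 and N2-H2. Two bonds to hydrogen form, O9-H2 and H5-O10.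

Now the forecaster's reasoning. It reasoned that the substrate should be badly unstabilised in the gas phase. It pictured a strongly basic alkoxide on the same carbon as an acidic ammonium. It thought the trifluoroethoxy and vinyl groups on C1 would temper the oxygen's basicity only slightly. The forecaster concluded that charge annihilation should make the step strongly downhill. It judged that the transition state should be early in energy. It reasoned that the pyridone's nitrogen and oxygen should be well spaced to span the N5-C1-O9 unit. The forecaster assumed that these proton motions should have shallow profiles. It reasoned the same way about the barrier.

Then the two lengths. The forecaster reasoned that the naked alkoxide should be by far the strongest base present. It expected H2 to be largely delivered to O9 at the saddle. It expected N5-H5 to be the bond caught in mid-transfer, stretched from its usual length.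

I turn to the calculation. The neural network potential OrbMol v2 gave both energies and geometries. Gas-phase electronic energy is meant, measured from the minimum on the reactant side; in that minimum the molecules form a single complex.

The height comes first for me. The calculation returns a barrier of 4.4 kcal/mol. The blind forecast of 2.5 kcal/mol for the barrier ended up 1.9 kcal/mol too low. Only one starting conformer and arrangement of the partners was followed.

Next, the bonds. GFN2-xTB yielded the bond orders, of Wiberg's kind. I fix the two outer pictures. The computed reactants give N5-H5 at 1.05 Å at the reactant end and N2-H2 at 1.05 Å at the start of the path. The computed products give O9-H2 measuring 0.99 Å in the path's last minimum and H5-O10 at 1.00 Å at the path's end.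

Now the saddle point, and I take H2 for a start. Its optimised structure shows N2-H2 measuring 1.35 Å in the transition state and O9-H2 at 1.15 Å at the saddle point. The guess of 1.10 Å for O9-H2 was 0.05 Å too short. The same proton carries a bond order of 0.36 for N2-H2 and a bond order of 0.51 for O9-H2. I note the two carbon-oxygen bonds beside it, with a bond order of 1.11 for C1-O9 and a bond order of 1.37 for O10-C11.

That leaves H5. Its bonds carry a bond order of 0.23 for H5-O10 and a bond order of 0.66 for N5-H5. The geometry around this proton gives an H5-O10 separation of 1.43 Å at the saddle and N5-H5 at 1.12 Å at the saddle. The forecast of 1.20 Å for N5-H5 ended up 0.08 Å too long. The potential approximates ωB97M-V in def2-TZVPD. To match DFT on similar steps, the energy of the saddle point was lowered by three tenths of a kcal/mol. Electronic energies contain no zero-point energy, while a hydrogen moves in this step.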